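Two bonds have to be made in `[CH:1]#[N+:7][S-:6].c1cncc([C:5]2=[CH:9]CCC2)c1>>c1cncc([C@@:5]23CCC[C@@H:9]2[CH:1]=[N:7][S:6]3)c1`: C1-C9 and S6-C5. Both are new links between the two molecules, and no bond is drawn as broken outright.

The step drawn here, read from left to right, is a 1,3-dipolar cycloaddition of a nitrile sulfide to an alkene.

In the nitrile sulfide the chain runs from the CH carbon C1 through N7, which carries the formal positive charge, to S6, which carries the formal negative charge. C1-N7 is drawn triple on the left of the arrow and double on the right. The alkene partner is a cyclopentene with a pyridine ring on one alkene carbon. That carbon is C5, and its neighbour C9 bears one hydrogen. C9-C5 drops to a single bond. S6 ends up on the carbon with the pyridine ring, and C1 on the carbon with the hydrogen. The product holds a new five-membered ring, fused to the old one, with one carbon-nitrogen double bond in it, and the formal charges are gone.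

The saddle point and the minima on both sides were optimised at B3LYP-D3(BJ)/def2-SVP; every other level below is a single point on those geometries. How high does this saddle point lie above the separated molecules at each level? What reaction energy does each level give? And by how much does each barrier differ from the one at the geometry's own level?

What follows is electronic energy at B3LYP-D3(BJ)/def2-SVP in the gas phase wherever nothing else is named, with each barrier counted from the separated molecules. For the optimised structures themselves, the calculation gives a 2.1 kcal/mol barrier in electronic energy above the separated molecules at B3LYP-D3(BJ)/def2-SVP in the gas phase. A first single point on these structures yields an 11.7 kcal/mol barrier in electronic energy above the separated molecules at B3LYP/6-31G(d)//B3LYP-D3(BJ)/def2-SVP in the gas phase. Exchanging the basis set brings an 11.6 kcal/mol barrier in electronic energy above the separated molecules at B3LYP/def2-SVP//B3LYP-D3(BJ)/def2-SVP in the gas phase. Another functional with a third basis set gives an 8.5 kcal/mol barrier in electronic energy above the separated molecules at ωB97M-V/def2-TZVP//B3LYP-D3(BJ)/def2-SVP in the gas phase.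

Now the two ends of the path. The optimised minima and separated molecules give a reaction energy of -44.0 kcal/mol in electronic energy between the separate, relaxed molecules of the two sides at B3LYP-D3(BJ)/def2-SVP in the gas phase. The first single point yields a reaction energy of -34.7 kcal/mol in electronic energy between the separate, relaxed molecules of the two sides at B3LYP/6-31G(d)//B3LYP-D3(BJ)/def2-SVP in the gas phase. With the basis set exchanged, the calculation arrives at a reaction energy of -33.6 kcal/mol in electronic energy between the separate, relaxed molecules of the two sides at B3LYP/def2-SVP//B3LYP-D3(BJ)/def2-SVP in the gas phase. The remaining level brings a reaction energy of -51.1 kcal/mol in electronic energy between the separate, relaxed molecules of the two sides at ωB97M-V/def2-TZVP//B3LYP-D3(BJ)/def2-SVP in the gas phase.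

That leaves the shifts of the barrier, taken in the same order. Set against B3LYP-D3(BJ)/def2-SVP, B3LYP/6-31G(d)//B3LYP-D3(BJ)/def2-SVP raises the barrier, counted from the separated molecules, by 9.6 kcal/mol, both in electronic energy in the gas phase. Next comes the dispersion term: at B3LYP-D3(BJ)/def2-SVP, in electronic energy, the D3(BJ) dispersion term lowers the barrier, counted from the separated molecules, by 9.5 kcal/mol. For the remaining level, set against B3LYP-D3(BJ)/def2-SVP, ωB97M-V/def2-TZVP//B3LYP-D3(BJ)/def2-SVP raises the barrier, counted from the separated molecules, by 6.4 kcal/mol, both in electronic energy in the gas phase.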